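Take nothing on trust, and begin with what is drawn. One reactant is `C[N-:6][N+:1]#[C:9]C(F)(F)F`. N6 carries a methyl group and a formal negative charge. N1, its neighbour, carries a formal positive charge and is drawn with a triple bond to C9, and C9 carries the trifluoromethyl group. The other reactant is `C[C:7](C)=[CH:2]CC#N`. C7 carries two methyl groups and no hydrogen. C2, at the other end of the double bond, carries one hydrogen and a methylene group, and that methylene bears the cyano group. The change as drawn is `C[N-:6][N+:1]#[C:9]C(F)(F)F.C[C:7](C)=[CH:2]CC#N>>C[N:6]1[N:1]=[C:9](C(F)(F)F)[C:7](C)(C)[C@H:2]1CC#N`.

The step drawn here, read from left to right, is a 1,3-dipolar cycloaddition of a nitrile imine to an alkene.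

Now check the drawing against itself, one side against the other. C9-C7 forms, and it joins the carbon with the trifluoromethyl group to the carbon with the two methyl groups. N6-C2 forms, and it joins the nitrogen with the methyl group to the carbon with the methylene arm. C7-C2 drops to a single bond. C9-N1 is drawn triple on the left and double on the right. The product, `C[N:6]1[N:1]=[C:9](C(F)(F)F)[C:7](C)(C)[C@H:2]1CC#N`, has a ring of five atoms. A sceptic counts them again: N6, N1, C9, C7 and C2, each in that ring once.

The drawing is silent on energy and on where the atoms stand along the path. Those claims need a calculation, and its terms come now. The level is B3LYP-D3(BJ)/def2-SVP in the gas phase, the energies are given in electronic energy and a barrier is counted from the complex of the two partners, unless something else is named. Bond orders are Wiberg bond orders in the IAO basis and charges are IAO charges.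

Two new bonds mean two distances to check. How far apart do C9 and C7 stand, and N6 and C2? Once 3% of the stretch of the path in which the bonds change lies behind, the electronic energy at B3LYP-D3(BJ)/def2-SVP in the gas phase has come to 7.4 kcal/mol above the complex of the two partners; C9-C7 measures 2.65 Å (bond order 0.06), N6-C2 measures 2.69 Å (0.05).

Where does the transition state lie? The transition state is reached at 31% of the stretch of the path in which the bonds change.

How high is that point? The calculation gives a barrier of 10.7 kcal/mol at B3LYP-D3(BJ)/def2-SVP in the gas phase, in electronic energy, above the complex of the two partners, and beside it stands a barrier of 13.4 kcal/mol at ωB97M-V/def2-TZVP//B3LYP-D3(BJ)/def2-SVP in the gas phase, in electronic energy, above the complex of the two partners.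

Is that transition state early or late, and by which yardstick? Early or late is judged here by the bond orders: on average the two forming bonds have come 23% of their way at the transition state (early under 40%, late over 60%), which makes it early; the place on the way, in per cent of the stretch, is a second measure. Along the path the bonds change in one stage.

How long are C9-C7 and N6-C2 once the saddle point lies behind? Once 48% of the stretch of the path in which the bonds change lies behind, the electronic energy at B3LYP-D3(BJ)/def2-SVP in the gas phase has come to 7.1 kcal/mol above the complex of the two partners; C9-C7 measures 2.11 Å (bond order 0.48), N6-C2 measures 2.25 Å (0.40). From the point at 48% of that stretch the energy has 64.0 kcal/mol yet to fall to the minimum at the product end of the path. The calculation assigns the step a -56.9 kcal/mol reaction energy at B3LYP-D3(BJ)/def2-SVP in the gas phase, in electronic energy, between the minima at the two ends of the path.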